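`CCC[C:2]([C-:6](C(F)(F)F)[N+:1](C)=[CH2:3])=[O:8]>>CCC[C:2]1=[C:6](C(F)(F)F)[N:1](C)[CH2:3][O:8]1`

`C[N+:1](=[CH2:3])[C-:6](C(F)(F)F)[C:2](C1CCCC1)=[O:8]>>C[N:1]1[CH2:3][O:8][C:2](C2CCCC2)=[C:6]1C(F)(F)F`

One class holds both reactions shown: taken from left to right as drawn, either one is a ring closure of an acyl azomethine ylide to a 4-oxazoline.

The same five atoms carry the change in the propyl member and in the cyclopentyl member: N1, C2, C3, C6 and O8. On the left-hand side of each reaction stands an open-chain ylide. Its nitrogen N1 bears a methyl group, the methylene end C3 through a double bond, and C6. C6 bears a trifluoromethyl group and the acyl carbon C2, and C2 is doubly bonded to O8. The formal charges of this ylide are a plus on N1 and a minus on C6.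

The right-hand side of each reaction carries no formal charge and holds a new five-membered ring. That ring runs N1, C3, O8, C2, C6 and back to N1. C3-O8 is the new bond that closes it, and it is the one bond of the right-hand side absent from the left-hand side. N1-C3 drops to a single bond, C2-O8 drops to a single bond, and C6-C2 rises to a double bond.

The one group changed is the group on C2: a straight propyl chain in the propyl member, a cyclopentyl ring in the cyclopentyl member. On both sides this group stands directly on C2, an atom whose bonds change. On the left-hand side C2 is the carbonyl carbon; on the right-hand side it is the ring carbon between O8 and C6.

Lower means more negative or less positive, and a lower member is named only where the two differ by more than 1.0 kcal/mol; one definition serves both members: right-hand side less left-hand side, taken between the reactant and the product, each at its lowest located minimum; the reaction energies compared come from the single level B3LYP-D3(BJ)/def2-SVP, for the gas phase; the structures of reactants and products were optimised once, at B3LYP-D3(BJ)/def2-SVP, and their harmonic frequencies come from that level too; in the zero-point-corrected energy each molecule's electronic energy is raised by the zero-point energy of its harmonic vibrations.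

In electronic energy, -11.6 kcal/mol is computed as the reaction energy of the propyl member, -10.6 kcal/mol as that of the cyclopentyl member; with a difference of 1.0 kcal/mol no lower member is named.

The propyl member's reaction energy in the zero-point-corrected energy amounts to -10.5 kcal/mol, the cyclopentyl member's to -9.3 kcal/mol: the propyl member is lower in reaction energy by 1.2 kcal/mol.

Subtracting the propyl member's reaction energy from the cyclopentyl member's gives the energy of a formal exchange: the cyclopentyl member's reaction forwards, the propyl member's backwards.

On going from electronic energy to the zero-point-corrected energy the reaction energy of the propyl member shifts by +1.1 kcal/mol, the one of the cyclopentyl member by +1.3 kcal/mol; the difference between the two changes by 0.2 kcal/mol, from +1.0 kcal/mol to +1.2 kcal/mol.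

From 33 reactions of this class 30 pairs were formed and counted: a pair's difference changes by a median of 0.1 kcal/mol, against 1.1 kcal/mol for a reaction energy alone, both as sizes; in eight pairs out of ten the change is 0.2 kcal/mol or less; of 23 pairs with a lower member in electronic energy, that member is still the lower in the zero-point-corrected energy in 23, the other one in none, and the call is too close in none; the pairs counted for the class include this pair.

Looking ahead to the next pair of this class, the difference in electronic energy is kept as the estimate in the zero-point-corrected energy, with 0.2 kcal/mol either way covering eight cases out of ten; the ranking is kept in 23 of 23 ranked pairs; for a single reaction energy the median shift is 1.1 kcal/mol: at least twice a difference's 0.1 kcal/mol; the counts compare one setting with the other and give no verdict on the harmonic treatment.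

The rule, applied to this pair, misses by 0.2 kcal/mol, within the 0.2 kcal/mol allowed; the call is too close in electronic energy; in the zero-point-corrected energy the lower reaction energy belongs to the propyl member.

How often such an estimate holds was counted on some computed cases of the class; for further cases it may hold less often.

B3LYP-D3(BJ)/def2-SVP puts the electronic reaction energies too high: on the same geometries ωB97M-V/def2-TZVP gives -17.5 kcal/mol for the propyl member and -17.7 kcal/mol for the cyclopentyl member. With zero-point energy, by the same corrections as above, they become -16.4 kcal/mol for the propyl member and -16.4 kcal/mol for the cyclopentyl member, so there the two reaction energies are too close to rank.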